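`C[C:2](=O)[NH:5]/[C:4](O)=[CH:1]\C`

C2-C1 has to form and N5-C2 has to break in the reaction `C[C:2](=O)[NH:5]/[C:4](O)=[CH:1]\C>>[H]/[N:5]=[C:4](\O)[CH:1](C)[C:2](C)=O`. The steps of its class are taken from two public data sets and computed anew: those in which the same pattern of bonds between the same elements forms, breaks and changes in order. The reactant, `C/[CH:1]=[C:4](/O)[NH:5][C:2](C)=O`, is an open chain in which N5 links two carbons and carries one hydrogen. On one side of N5 stands C2, the carbonyl carbon of an acetyl group, which bears a methyl group and a doubly bonded oxygen. On the other side stands C4, which bears a hydroxyl group and is joined by a double bond to C1. C1 carries one hydrogen and a methyl group. The reacting atoms are therefore C1, C2, C4 and N5, a chain in the reactant with C2 and C1 at its two ends. N5-C2 breaks and C2-C1 forms in the same step, so the acetyl group passes from nitrogen to carbon. N5-C4 rises to a double bond, and C4-C1 drops to a single bond. At the transition state, the reacting atoms form a ring of four atoms. No hydrogen changes its atom in this step: the hydrogens on N5 and C1 stay in place, as do the hydroxyl group on C4 and the methyl groups on C1 and C2. Reactant and product are isomers. The product, `[H]/[N:5]=[C:4](\O)[CH:1](C)[C:2](C)=O`, is new in its C2-C1 bond and its N5-C4 double bond: C1 now bears the acetyl group beside its hydrogen and methyl group, and N5 bears its hydrogen and is doubly bonded to C4.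

The geometries come from B3LYP-D3(BJ)/def2-SVP; the barriers, electronic energies in the gas phase, count from the minimum at the reactant end of the path. This step's barrier is 65.6 kcal/mol at B3LYP/def2-SVP and 64.1 kcal/mol at B3LYP-D3(BJ)/def2-SVP: it moves by -1.5 kcal/mol. The class's own record, 196 steps computed alike: a median move of -0.1 kcal/mol, eight of ten from -1.3 kcal/mol to +0.7 kcal/mol: this step lies under the lower end of that span. Between B3LYP/def2-SVP and B3LYP-D3(BJ)/def2-SVP the class's median move is small, -0.1 kcal/mol: on a next step of this class computed alike it is the allowance that counts: 1.2 kcal/mol around the barrier at B3LYP/def2-SVP with the median added, as in eight of ten or more of these steps. For this step the sum did not come within the allowance: 65.5 kcal/mol, 1.4 kcal/mol from its barrier at B3LYP-D3(BJ)/def2-SVP; with nothing added the two barriers lie 1.5 kcal/mol apart; this step is itself among the 196 steps counted.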